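Question: in the fragmentation `C=[C:1](N)[C:3](=O)[N:2]=[C:4](C)[CH3:7]>>C[C:4]([N:2]=[C:3]=O)=[CH2:7].C=[CH:1]N`, which bonds change, what does the transition state look like, and how high is the barrier?

Answer. The reactant `C=[C:1](N)[C:3](=O)[N:2]=[C:4](C)[CH3:7]` carries an amino group and a terminal methylene on C1. C1 is bonded to the acyl carbon C3, which bears an oxygen and is bonded to N2. N2 is doubly bonded to C4, and C4 holds two methyl groups, one of them C7 with its hydrogen H7. Set beside the products `C[C:4]([N:2]=[C:3]=O)=[CH2:7]` and `C=[CH:1]N`, the changes can be read off. C1-H7 forms. C7-H7 breaks, and C3-C1 breaks. C7-C4 rises to a double bond, C4-N2 drops to a single bond, and C3-N2 rises to a double bond. The reacting atoms C1, C3, N2, C4, C7 and H7 form a ring of six atoms at the transition state.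

From the structures, the forecaster reasoned that C1 would take up H7 at the position of the leaving bond and should behave like a developing vinyl anion. The forecaster judged such a carbanion to be a poor leaving group, and it thought that the amino group would do little to help. The forecaster also thought that the bond between the two unsaturated carbons would be strong, and it therefore expected a costly climb. The forecaster argued that C3 would have to bend toward linearity, so that C3-C1 should be strongly stretched. The hydrogen was expected to sit roughly between C7 and C1. Converting these stretches into bond orders, the forecaster concluded that the carbon-carbon cleavage would be further along than the breaking of C7-H7.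

Bond orders (Wiberg, IAO basis) and IAO charges are ours, at B3LYP-D3(BJ)/def2-SVP on the geometries of the RGD1 data set. The saddle point and the energies are that set's own: electronic energies at B3LYP-D3/TZVP in the gas phase, each side as the set optimised it, each molecule on its own. The set assigned the saddle point to this reaction with a trained classifier, and it reports no path followed from it at a DFT level.

The optimised saddle point has lengths of 1.31 Å for C1-H7 and 1.52 Å for C7-H7 and 1.89 Å for C3-C1 at the transition state. For the breaking bond to hydrogen, the forecast of 1.38 Å for C7-H7 was 0.14 Å too short, which counts as a hit. The forecast of 2.10 Å for C3-C1 was 0.21 Å too long. On how far each has come: C7-H7 has made 64% of its change in bond order, and C3-C1 has made 48% of its change in bond order. Concerning these two bonds, the blind forecast that C3-C1 would be further along than C7-H7 at the transition state has the numbers leaning against it: they put C7-H7 ahead, though not by enough on every measure for a firm call. The new bond is described likewise: C1-H7 has made 54% of its change in bond order at the transition state. As to where the saddle point stands between the two sides, this is a central transition state.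

Now the energies. The calculation finds a barrier above the reactant that comes to 62.2 kcal/mol. On this height, the blind forecast of 65.0 kcal/mol for the barrier was 2.8 kcal/mol too high. The two sides differ by a reaction energy of 15.3 kcal/mol. The back reaction has a reverse barrier above the separate products that comes to 46.9 kcal/mol.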